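`N#Cc1cccc([N:7]=[N+:8]=[N-:5])c1.C[C:9]([N+](=O)[O-])=[CH2:2]`

Two bonds have to form: N7-C2 and N5-C9. In the azide `N#Cc1cccc([N:7]=[N+:8]=[N-:5])c1`, N7 is the nitrogen on the ring that carries the cyano group, and N5 is the terminal nitrogen. In `[CH2:2]=[C:9](C)[N+](=O)[O-]`, C2 is the methylene end of the alkene, and C9 carries the methyl and nitro groups. N7-N8 drops to a single bond, and C2-C9 drops to a single bond. The drawn product `C[C@@:9]1([N+](=O)[O-])[CH2:2][N:7](c2cccc(C#N)c2)[N:8]=[N:5]1` has a ring of five atoms: C9, N5, N8, N7 and C2.

Between the two sides stands a saddle point, where the reacting atoms form a ring of five atoms. It and the minima on both sides were optimised at B3LYP-D3(BJ)/def2-SVP. Every other level here is a single point on those geometries. How high is the barrier at each level, and how far does the number differ from one level to another? Unless something else is named, an energy here is an electronic energy at B3LYP-D3(BJ)/def2-SVP in the gas phase, and a barrier is counted from the separated molecules.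

Three other levels stand beside the geometry's own. The two whose names begin alike come first, and the third comes last. What does the change to the first of them do to the barrier? In electronic energy in the gas phase, the change from B3LYP-D3(BJ)/def2-SVP to B3LYP/6-31G(d)//B3LYP-D3(BJ)/def2-SVP raises the barrier, counted from the separated molecules, by 6.3 kcal/mol. And the second, which keeps the name of the geometry's own level and changes the basis set? In electronic energy in the gas phase, the change from B3LYP-D3(BJ)/def2-SVP to B3LYP-D3(BJ)/def2-TZVP//B3LYP-D3(BJ)/def2-SVP raises the barrier, counted from the separated molecules, by 3.7 kcal/mol. The third level carries another name altogether, with the basis set of the second. In electronic energy in the gas phase, the change from B3LYP-D3(BJ)/def2-SVP to M06-2X/def2-TZVP//B3LYP-D3(BJ)/def2-SVP raises the barrier, counted from the separated molecules, by 7.9 kcal/mol.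

With the shifts told, what are the barriers themselves? The starting value is a barrier of 12.5 kcal/mol in electronic energy above the separated molecules at B3LYP-D3(BJ)/def2-SVP in the gas phase. For the first single point, the calculation has a barrier of 18.7 kcal/mol in electronic energy above the separated molecules at B3LYP/6-31G(d)//B3LYP-D3(BJ)/def2-SVP in the gas phase. The second single point brings a barrier of 16.1 kcal/mol in electronic energy above the separated molecules at B3LYP-D3(BJ)/def2-TZVP//B3LYP-D3(BJ)/def2-SVP in the gas phase. The third leaves the step with a barrier of 20.4 kcal/mol in electronic energy above the separated molecules at M06-2X/def2-TZVP//B3LYP-D3(BJ)/def2-SVP in the gas phase.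

Now the two sides of the step: what is the reaction energy at each of the four levels? The computed step starts from a -27.2 kcal/mol reaction energy in electronic energy between the separate, relaxed molecules of the two sides at B3LYP-D3(BJ)/def2-SVP in the gas phase. The first single point puts the same change at a -20.9 kcal/mol reaction energy in electronic energy between the separate, relaxed molecules of the two sides at B3LYP/6-31G(d)//B3LYP-D3(BJ)/def2-SVP in the gas phase. The second has a -20.4 kcal/mol reaction energy in electronic energy between the separate, relaxed molecules of the two sides at B3LYP-D3(BJ)/def2-TZVP//B3LYP-D3(BJ)/def2-SVP in the gas phase. The third ends on a -26.1 kcal/mol reaction energy in electronic energy between the separate, relaxed molecules of the two sides at M06-2X/def2-TZVP//B3LYP-D3(BJ)/def2-SVP in the gas phase.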